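`Clc1cccc(-c2ccc[c:7]([N:1]=[N+:5]=[N-:2])[n:6]2)c1`

An azido group sits on C7 of a pyridine ring, right next to the ring nitrogen N6, in the reaction drawn as `Clc1cccc(-c2ccc[c:7]([N:1]=[N+:5]=[N-:2])[n:6]2)c1>>Clc1cccc(-c2ccc[c:7]3[n:1][n:5][n:2][n:6]23)c1`. On its other side N6 is bonded to a ring carbon that carries a phenyl group, and this phenyl group has a chlorine meta to the bond between the two rings. The three remaining carbons of the pyridine ring each carry a hydrogen, and C7 carries none.

What does the azido group look like as drawn? N1 is bonded to C7, N5 is the central nitrogen with a formal plus charge, and N2 is the terminal nitrogen with a formal minus charge. N2 has one neighbour, N5. N6 has two neighbours, C7 and the carbon that bears the aryl group.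

Which ring does the product contain? N6-N2 forms. N6, C7, N1, N5 and N2 are then linked in a loop, so a five-membered ring closes, made of four nitrogens and one carbon. This new ring shares C7 and N6 with the six-membered ring.

What happens to the other bonds? One bond forms and none breaks, as drawn. C7-N1, a single bond in the reactant, gains double-bond character. The product as drawn carries no formal charge, and N6 now has three neighbours. The chlorophenyl group stays on its carbon, and every hydrogen stays where it was.

How high is the saddle point between the open azide and the closed ring?

Each number in a solvent rests on single points at the gas-phase geometries, in electronic energy at B3LYP-D3(BJ)/def2-SVP, and is set against the gas phase; the barrier is counted from the minimum at the reactant end of the path; up to 0.5 kcal/mol counts as about the same. For this closure the calculation gives a barrier of 20.9 kcal/mol in the gas phase.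

For acetonitrile, the conductor-like model lowers the barrier by 1.3 kcal/mol; SMD lowers it by 2.0 kcal/mol.

For toluene, the conductor-like model lowers the barrier by 0.6 kcal/mol; SMD lowers it by 1.2 kcal/mol.

Acetonitrile leaves the barrier 0.7 kcal/mol below where toluene leaves it, both in the conductor-like model.

By charge is meant the IAO charge. The labelled atoms are the azide nitrogens N1, N5 and N2, the ring nitrogen N6 and the ring carbon C7, and at them N6-N2 forms and C7-N1 gains double-bond character.

The labelled atoms bear 0.36 e less charge, whatever its sign, at the transition state than at the reactant end of the path. Of every 100 steps computed alike whose labelled atoms bear over 0.10 e less charge, signs aside, at the transition state, acetonitrile in the conductor-like model lowers the barrier in 31, leaves it about the same in 35 and raises it in 34: this step is one of the 31 with the lower barrier; in SMD acetonitrile lowers this step's barrier.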